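`C1CC1[C:2](/[CH:3]=[CH:7]\[CH3:5])=[O:8]`

Reading this as someone who makes molecules, I start with what hangs on the reacting atoms. C2 carries the carbonyl oxygen O8 and a cyclopropyl ring of three carbons. Next to it stands C3, joined by a double bond to C7, and C7 carries the methyl carbon C5, on the same side of that double bond as the carbonyl group. Here is the step as drawn: `C1CC1[C:2](/[CH:3]=[CH:7]\[CH3:5])=[O:8]>>C1CC1/[C:2](=[CH:3]/[CH:7]=[CH2:5])[OH:8]`. H5 leaves the methyl carbon and lands on the oxygen, so H5-C5 breaks and H5-O8 forms. In the same step C5-C7 rises to a double bond, C3-C2 rises to a double bond, C7-C3 drops to a single bond and C2-O8 drops to a single bond. The product has a hydroxyl group on O8 and a methylene end at C5, and the cyclopropyl ring stays on C2. As drawn, from left to right, this step is a [1,5] sigmatropic shift of hydrogen from a methyl group, cis to the carbonyl group, to the oxygen of an enone or enal, giving a dienol.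

The calculation located the saddle point and the minima on both sides at B3LYP-D3(BJ)/def2-SVP. Every other level below is a single point on those same structures. That leaves three things open for anyone planning around this step. How high is the barrier for moving H5 across? How much energy separates the two ends? And how far do these answers depend on the level that a paper happens to quote?

One convention comes first: unless the sentence names something else, read every energy as electronic energy at B3LYP-D3(BJ)/def2-SVP in the gas phase and every barrier as measured from the reactant at its lowest located minimum. On the structures' own level, the hydrogen shift has a barrier that comes to 28.4 kcal/mol in electronic energy above the reactant at its lowest located minimum at B3LYP-D3(BJ)/def2-SVP in the gas phase. The next single point gives a barrier that comes to 29.0 kcal/mol in electronic energy above the reactant at its lowest located minimum at B3LYP/def2-SVP//B3LYP-D3(BJ)/def2-SVP in the gas phase. Moving on to another functional, the calculation arrives at a barrier that comes to 30.3 kcal/mol in electronic energy above the reactant at its lowest located minimum at M06-2X/def2-TZVP//B3LYP-D3(BJ)/def2-SVP in the gas phase. One further functional appears with two basis sets. With the first, the step has a barrier that comes to 30.6 kcal/mol in electronic energy above the reactant at its lowest located minimum at ωB97X-D/def2-SVP//B3LYP-D3(BJ)/def2-SVP in the gas phase. With the second, it has a barrier that comes to 31.8 kcal/mol in electronic energy above the reactant at its lowest located minimum at ωB97X-D/6-311+G(d,p)//B3LYP-D3(BJ)/def2-SVP in the gas phase.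

Now the two ends of the step, the enone `C/C=C\C(=O)C1CC1` and the dienol `C=C/C=C(\O)C1CC1`. Their separation starts with a reaction energy of 12.2 kcal/mol in electronic energy between the reactant and the product, each at its lowest located minimum at B3LYP-D3(BJ)/def2-SVP in the gas phase. Next comes a reaction energy of 12.7 kcal/mol in electronic energy between the reactant and the product, each at its lowest located minimum at B3LYP/def2-SVP//B3LYP-D3(BJ)/def2-SVP in the gas phase. The third entry is a reaction energy of 9.7 kcal/mol in electronic energy between the reactant and the product, each at its lowest located minimum at M06-2X/def2-TZVP//B3LYP-D3(BJ)/def2-SVP in the gas phase. Then there is a reaction energy of 13.0 kcal/mol in electronic energy between the reactant and the product, each at its lowest located minimum at ωB97X-D/def2-SVP//B3LYP-D3(BJ)/def2-SVP in the gas phase. The final entry is a reaction energy of 12.8 kcal/mol in electronic energy between the reactant and the product, each at its lowest located minimum at ωB97X-D/6-311+G(d,p)//B3LYP-D3(BJ)/def2-SVP in the gas phase.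

Back to the barrier, and to how far each value sits from the one on the structures' own level. The dispersion term has its own entry here: at B3LYP-D3(BJ)/def2-SVP, in electronic energy, the D3(BJ) dispersion term moves the barrier, counted from the reactant at its lowest located minimum, by 0.6 kcal/mol: the two values count as about the same. For the hydrogen shift on this saddle point, set against B3LYP-D3(BJ)/def2-SVP, M06-2X/def2-TZVP//B3LYP-D3(BJ)/def2-SVP raises the barrier, counted from the reactant at its lowest located minimum, by 1.9 kcal/mol; both barriers are in electronic energy in the gas phase. Taking the same comparison one level on, set against B3LYP-D3(BJ)/def2-SVP, ωB97X-D/def2-SVP//B3LYP-D3(BJ)/def2-SVP raises the barrier, counted from the reactant at its lowest located minimum, by 2.2 kcal/mol; both barriers are in electronic energy in the gas phase. Finally, set against B3LYP-D3(BJ)/def2-SVP, ωB97X-D/6-311+G(d,p)//B3LYP-D3(BJ)/def2-SVP raises the barrier, counted from the reactant at its lowest located minimum, by 3.4 kcal/mol; both barriers are in electronic energy in the gas phase.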